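For the reaction `CS/C=[C:1](\[NH2+:5]c1ccc(C#N)cc1)[O-:8].[OH2:6]>>CS/C=[C:1](\[NH:5]c1ccc(C#N)cc1)[OH:8].[OH2:6]`, which bonds change, where does the transition state lie, and how high is the barrier?

Two bonds have to be made, H5-O6 and O8-H6, and two have to be broken, H5-N5 and O6-H6. As drawn, from left to right, this step is a proton transfer step of an addition of a nitrogen nucleophile to a heterocumulene (the proton moves in the zwitterion over one relay molecule). The left side holds two molecules. In `CS/C=[C:1](/[O-:8])[NH2+:5]c1ccc(C#N)cc1`, N5 bears H5 and a positive formal charge, O8 bears a negative formal charge, and both atoms are bound to C1. N5 also carries the benzene ring with the cyano group, and the carbon double-bonded to C1 carries the methylthio group. The second molecule is water, `[OH2:6]`, with H6 on O6 as one of its two hydrogens. The right side holds `CS/C=[C:1](/[OH:8])[NH:5]c1ccc(C#N)cc1`, in which N5 and O8 are neutral, N5 keeps its other hydrogen and O8 holds the former H6, and a water molecule again, `[OH2:6]`, now with the former H5 on O6. Both hydrogens move: H5 passes from N5 to O6, and H6 passes from O6 to O8. The charges on N5 and O8 are gone on the right side.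

Numbers come next. By bond order is meant the Wiberg bond order in the IAO basis, by charge the IAO charge. Unless something else is named, an energy here is an electronic energy at B3LYP-D3(BJ)/ma-def2-SVP (with p functions on hydrogen) in a conductor-like polarizable continuum model of water, and a barrier is counted from the complex of the two partners; the geometries were optimised in that medium too. The path runs in one stage. Look at H5 between N5 and O6, and at H6 between O6 and O8: at 3% of the stretch of the path in which the bonds change the electronic energy at B3LYP-D3(BJ)/ma-def2-SVP (with p functions on hydrogen) in a conductor-like polarizable continuum model of water is 1.4 kcal/mol above the complex of the two partners, with H5-O6 at 1.75 Å (bond order 0.12), O8-H6 at 1.75 Å (0.12), H5-N5 at 1.05 Å (0.75), O6-H6 at 0.99 Å (0.75).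

Where does the transition state lie? The transition state comes at 50% of the stretch of the path in which the bonds change. The same four bonds, H5-O6, O8-H6, H5-N5 and O6-H6, are the ones to read there: at 50% of the stretch of the path in which the bonds change the electronic energy at B3LYP-D3(BJ)/ma-def2-SVP (with p functions on hydrogen) in a conductor-like polarizable continuum model of water is 8.4 kcal/mol above the complex of the two partners, with H5-O6 at 1.20 Å (bond order 0.45), O8-H6 at 1.37 Å (0.31), H5-N5 at 1.32 Å (0.42), O6-H6 at 1.10 Å (0.56). The point at 50% of that stretch is not the path's end: its energy stands 20.7 kcal/mol above the minimum at the product end of the path. The step has a -12.3 kcal/mol reaction energy in electronic energy between the minima at the two ends of the path at B3LYP-D3(BJ)/ma-def2-SVP (with p functions on hydrogen) in a conductor-like polarizable continuum model of water.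

How high is the barrier that H5 and H6 have to pass? The calculation gives an 8.4 kcal/mol barrier in electronic energy above the complex of the two partners at B3LYP-D3(BJ)/ma-def2-SVP (with p functions on hydrogen) in a conductor-like polarizable continuum model of water. Beside it stands a 9.6 kcal/mol barrier in electronic energy above the complex of the two partners at ωB97M-V/def2-TZVP//B3LYP-D3(BJ)/ma-def2-SVP (with p functions on hydrogen) in a conductor-like polarizable continuum model of water.

How far have the bond changes come at the transition state? Judged by how far the bond changes have come at the transition state, 42% on average (under 40% early, over 60% late), the transition state is central; the per cent of the stretch says where it lies on the way, which is another measure.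

Do O8-H6 and O6-H6, the two bonds at H6, change together or one after the other? Along the path O8-H6 and O6-H6 change together. At which point of the stretch does each of the two reach its midpoint? O8-H6 reaches half of its change at 55% of the stretch of the path in which the bonds change, and O6-H6 reaches half of its change at 55% of that stretch.

And the two bonds at H5, H5-O6 and H5-N5: which has come further at the transition state? H5-O6 and H5-N5 are about equally far along at the transition state.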